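`C1CC1[C:6]([CH:4]=[CH2:3])=[CH2:5].O=C[C:8](F)=[CH2:1]`

The question is how the barrier of this cycloaddition responds when the group on C6 of the diene is cyclopropyl in one member and methyl in the other.

The cyclopropyl member is drawn as `C1CC1[C:6]([CH:4]=[CH2:3])=[CH2:5].O=C[C:8](F)=[CH2:1]>>O=C[C@@:8]1(F)[CH2:3][CH:4]=[C:6](C2CC2)[CH2:5][CH2:1]1`. The methyl member has the diene `[CH2:3]=[CH:4][C:6](=[CH2:5])C` in place of `[CH2:3]=[CH:4][C:6](=[CH2:5])C1CC1` and meets the same dienophile, `[CH2:1]=[C:8](F)C=O`. On the dienophile, C8 carries the fluorine and the formyl group, and C1 is its methylene end. The diene ends in two methylene carbons, C3 and C5. C3-C8 and C5-C1 form, and a six-membered ring closes. C4-C6 rises to a double bond, while C3-C4, C6-C5 and C8-C1 each drop to a single bond. The varied group stands on C6, an atom that forms no new bond of its own. C6 is joined directly to C5, one of the two diene carbons that do.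

The forecaster reasoned that the aldehyde group and the fluorine would pull electrons out of the double bond of the dienophile. It reasoned that electrons would then flow from the diene into the dienophile, and that a stronger donor on C6 should lower the barrier. The forecaster judged that the bent ring bonds of a cyclopropyl group would overlap with the pi system of the diene, while a methyl group should donate only weakly. The forecaster expected the cyclopropyl member to have the lower barrier, and it guessed the size of the gap as well.

Here the level is ωB97M-V/def2-TZVP//B3LYP-D3(BJ)/def2-SVP in the gas phase, energies are told in electronic energy and a barrier is measured from the separated molecules, save where something else is named. The blind forecast that the cyclopropyl member would have the lower barrier holds: the barrier in electronic energy above the separated molecules at ωB97M-V/def2-TZVP//B3LYP-D3(BJ)/def2-SVP in the gas phase for the methyl member, 17.0 kcal/mol, is higher than that for the cyclopropyl member, 14.9 kcal/mol. On the size of the gap, the blind forecast of 1.5 kcal/mol for the gap by which the cyclopropyl member would lie below the other, both barriers taken in electronic energy above the separated molecules at ωB97M-V/def2-TZVP//B3LYP-D3(BJ)/def2-SVP in the gas phase, came out 0.6 kcal/mol too small, which counts as a hit. In the calculation, the barrier in electronic energy above the separated molecules at ωB97M-V/def2-TZVP//B3LYP-D3(BJ)/def2-SVP in the gas phase of the cyclopropyl member lies 2.1 kcal/mol below that of the methyl member.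

What do the two transition states look like? The bond orders are of Wiberg's kind, in the IAO basis and the charges are IAO charges, at B3LYP-D3(BJ)/def2-SVP. The varied group stands beside C5, and the bond to ask about at the outset is C5-C1, then C3-C8 at the other end of the diene. For the cyclopropyl group on C6, C3-C8 at the transition state of the cyclopropyl member, 2.65 Å, is longer than C5-C1, 2.04 Å, and at the transition state of the cyclopropyl member, C3-C8 is less advanced than C5-C1. Turning to the methyl group on C6, C5-C1 at the transition state of the methyl member, 2.02 Å, is shorter than C3-C8, 2.63 Å, and at the transition state of the methyl member, C5-C1 is further along than C3-C8. Set side by side, the two members are about the same in the C3-C8 distance, the C5-C1 distance, the charge on C3, the charge on C5, the charge on C8 and the charge on C1, all at the transition state. As for the place of the saddle point on the path, the transition state is early in both members.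

The step ends at the ring products `O=C[C@@]1(F)CC=C(C2CC2)CC1` and `CC1=CC[C@](F)(C=O)CC1`, and for these the reaction energy in electronic energy between the separate, relaxed molecules of the two sides at ωB97M-V/def2-TZVP//B3LYP-D3(BJ)/def2-SVP in the gas phase for the methyl member, -50.0 kcal/mol, and that for the cyclopropyl member, -49.2 kcal/mol, are about the same. The barrier comparison has a second form: the barrier in electronic energy above the separated molecules at B3LYP-D3(BJ)/def2-SVP in the gas phase for the cyclopropyl member, 5.4 kcal/mol, is lower than that for the methyl member, 8.7 kcal/mol.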